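`COC(OC)[C:1]1=[CH:5][CH2:6][N:9]1C(C)=O`

Barrier notes, one saddle point. Start with the drawing. The ring has four atoms: C1, C5, C6 and N9. C1 carries the dimethoxymethyl group and has a double bond to C5. N9 carries the acetyl group, and C6 is a methylene carbon bonded to both C5 and N9.

The reaction as drawn: `COC(OC)[C:1]1=[CH:5][CH2:6][N:9]1C(C)=O>>COC(OC)/[C:1]([CH:5]=[CH2:6])=[N:9]\C(C)=O`. As drawn, from left to right, this step is a ring opening of N-acyl-2-azetines to N-acyl-1-azadienes.

Reading the two sides against each other, N9-C6 breaks and the ring is gone. C1-C5 drops to a single bond. N9-C1 rises to a double bond, and C5-C6 rises to a double bond. On the product side the acetyl group is still on N9 and the dimethoxymethyl group is still on C1.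

Open points to keep apart: how high is the barrier of this step, and what exactly does the phrase "the barrier" stand for? How far does that number move when the saddle point and the minima are kept and only the method for the energy changes? How far does it move when the medium changes? And where does the step end, relative to the reactant?

One convention has to be fixed before any number: here the level is ωB97M-V/def2-TZVP//B3LYP-D3(BJ)/def2-SVP in the gas phase, energies are told in electronic energy and a barrier is measured from the reactant at its lowest located minimum, save where something else is named. The ring opening then has a barrier that comes to 36.6 kcal/mol in electronic energy above the reactant at its lowest located minimum at ωB97M-V/def2-TZVP//B3LYP-D3(BJ)/def2-SVP in the gas phase.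

Now the same geometries under the other methods. With the saddle point and the minima on both sides kept as optimised at B3LYP-D3(BJ)/def2-SVP, the barrier in electronic energy above the reactant at its lowest located minimum in the gas phase comes to 33.9 kcal/mol at B3LYP-D3(BJ)/def2-SVP, 37.2 kcal/mol at M06-2X/6-311+G(d,p), 38.5 kcal/mol at PBE0-D3(BJ)/def2-SVP, 37.9 kcal/mol at ωB97X-D/6-311+G(d,p) and 36.6 kcal/mol at ωB97M-V/def2-TZVP.

Next I take the shifts separately, each counted against the method behind the geometries, for easy rereading. To begin with, in electronic energy in the gas phase, the change from B3LYP-D3(BJ)/def2-SVP to M06-2X/6-311+G(d,p)//B3LYP-D3(BJ)/def2-SVP raises the barrier, counted from the reactant at its lowest located minimum, by 3.3 kcal/mol. Then, in electronic energy in the gas phase, the change from B3LYP-D3(BJ)/def2-SVP to PBE0-D3(BJ)/def2-SVP//B3LYP-D3(BJ)/def2-SVP raises the barrier, counted from the reactant at its lowest located minimum, by 4.6 kcal/mol. The third one: in electronic energy in the gas phase, the change from B3LYP-D3(BJ)/def2-SVP to ωB97X-D/6-311+G(d,p)//B3LYP-D3(BJ)/def2-SVP raises the barrier, counted from the reactant at its lowest located minimum, by 4.0 kcal/mol.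

What about the medium? Two solvents, each with two continuum models, go in place of the vacuum around the same saddle point. At B3LYP-D3(BJ)/def2-SVP, in electronic energy, a conductor-like polarizable continuum model of acetonitrile in place of the gas phase moves the barrier, counted from the reactant at its lowest located minimum, by 0.7 kcal/mol: the two values count as about the same. With the other model of that solvent, at B3LYP-D3(BJ)/def2-SVP, in electronic energy, the SMD (solvation model based on density) continuum model of acetonitrile in place of the gas phase raises the barrier, counted from the reactant at its lowest located minimum, by 1.3 kcal/mol. Turning to the second solvent, at B3LYP-D3(BJ)/def2-SVP, in electronic energy, a conductor-like polarizable continuum model of toluene in place of the gas phase moves the barrier, counted from the reactant at its lowest located minimum, by 0.4 kcal/mol: the two values count as about the same. And with its other model, at B3LYP-D3(BJ)/def2-SVP, in electronic energy, the SMD (solvation model based on density) continuum model of toluene in place of the gas phase moves the barrier, counted from the reactant at its lowest located minimum, by 1.0 kcal/mol: the two values count as about the same.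

Where does the step lead? The ring opening has a reaction energy of -11.1 kcal/mol in electronic energy between the minima at the two ends of the path at ωB97M-V/def2-TZVP//B3LYP-D3(BJ)/def2-SVP in the gas phase. The path also shows a reaction energy of -12.5 kcal/mol in electronic energy between the minima at the two ends of the path at B3LYP-D3(BJ)/def2-SVP in the gas phase.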